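Start with the drawing, `COC(=O)c1cccc([C:7]#[N+:4][S-:9])c1.C[CH:8]=[CH2:6]>>COC(=O)c1cccc([C:7]2=[N:4][S:9][C@H:8](C)[CH2:6]2)c1`, and with what sits on the atoms that react. C7 carries the benzene ring with its ester group and is bound to N4, and N4 is bound to S9, the terminal sulfur. The drawing puts a formal positive charge on N4 and a formal negative charge on S9. In the alkene, C8 bears the methyl group and C6 is the methylene end. Two bonds form, C7-C6 and S9-C8. C6-C8 drops to a single bond, and C7-N4, drawn triple on the left, is drawn double on the right. The product holds a five-membered ring.

The step drawn here, read from left to right, is a 1,3-dipolar cycloaddition of a nitrile sulfide to an alkene.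

What has to be known next? How high is the saddle point between these two ends, from which starting point is that height counted, and what becomes of the figure at another level of theory? A height means nothing until its convention is fixed, so that comes first: energies are given in electronic energy at ωB97M-V/def2-TZVP//B3LYP-D3(BJ)/def2-SVP in the gas phase, unless something else is named, and a barrier is counted from the separated molecules. On that footing, the calculation finds a barrier in electronic energy above the separated molecules at ωB97M-V/def2-TZVP//B3LYP-D3(BJ)/def2-SVP in the gas phase that comes to 9.4 kcal/mol.

Is that the one height of this step, or one count of it? The two partners also form a complex, and a sceptic asks what happens when the count starts there. The same saddle point then has a barrier in electronic energy above the complex of the two partners at ωB97M-V/def2-TZVP//B3LYP-D3(BJ)/def2-SVP in the gas phase that comes to 14.4 kcal/mol.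

How far apart do the two zeros lie at the level that supplied the geometries? Counted from the complex of the two partners the barrier in electronic energy at B3LYP-D3(BJ)/def2-SVP in the gas phase is 6.5 kcal/mol higher than counted from the separated molecules. One caution: in a basis of this size each partner borrows the other's basis functions once the two are close, which lowers the complex and the transition state by a few kcal/mol against the separated molecules (basis-set superposition).

Now hold the geometries fixed and ask what changes with the method alone. The barrier in electronic energy above the separated molecules in the gas phase, always with the saddle point and the minima on both sides as optimised at B3LYP-D3(BJ)/def2-SVP, comes to 4.8 kcal/mol at B3LYP-D3(BJ)/def2-SVP, 6.0 kcal/mol at PBE0-D3(BJ)/def2-TZVP, 8.5 kcal/mol at ωB97X-D/def2-SVP, 10.8 kcal/mol at ωB97X-D/def2-TZVP and 9.4 kcal/mol at ωB97M-V/def2-TZVP. Each of these values can also be read as a shift against the level that supplied the geometries. Going from B3LYP-D3(BJ)/def2-SVP to PBE0-D3(BJ)/def2-TZVP//B3LYP-D3(BJ)/def2-SVP, in electronic energy in the gas phase, raises the barrier, counted from the separated molecules, by 1.3 kcal/mol. Another functional enters with two basis sets: going from B3LYP-D3(BJ)/def2-SVP to ωB97X-D/def2-SVP//B3LYP-D3(BJ)/def2-SVP, in electronic energy in the gas phase, raises the barrier, counted from the separated molecules, by 3.7 kcal/mol, and going from B3LYP-D3(BJ)/def2-SVP to ωB97X-D/def2-TZVP//B3LYP-D3(BJ)/def2-SVP, in electronic energy in the gas phase, raises the barrier, counted from the separated molecules, by 6.0 kcal/mol.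

One question remains: what does a continuum around the molecules do to the count? Going from the gas phase to a conductor-like polarizable continuum model of acetonitrile at B3LYP-D3(BJ)/def2-SVP, in electronic energy, raises the barrier, counted from the separated molecules, by 2.1 kcal/mol, and going from the gas phase to the SMD (solvation model based on density) continuum model of acetonitrile at B3LYP-D3(BJ)/def2-SVP, in electronic energy, raises the barrier, counted from the separated molecules, by 2.3 kcal/mol. For the second solvent, going from the gas phase to a conductor-like polarizable continuum model of toluene at B3LYP-D3(BJ)/def2-SVP, in electronic energy, raises the barrier, counted from the separated molecules, by 1.1 kcal/mol, and going from the gas phase to the SMD (solvation model based on density) continuum model of toluene at B3LYP-D3(BJ)/def2-SVP, in electronic energy, raises the barrier, counted from the separated molecules, by 1.8 kcal/mol.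

Where, then, does the step lead? The step shows a -39.1 kcal/mol reaction energy in electronic energy between the minima at the two ends of the path at B3LYP-D3(BJ)/def2-SVP in the gas phase. The calculation gives a -48.1 kcal/mol reaction energy in electronic energy between the minima at the two ends of the path at ωB97M-V/def2-TZVP//B3LYP-D3(BJ)/def2-SVP in the gas phase.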